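`c1coc([C:4]([O:1][CH2:7][CH:5]=[CH2:9])=[S:6])c1`

A furan ring sits on C4. The same carbon carries a double bond to S6 and a single bond to O1, and O1 bears an allyl group that runs from the methylene carbon C7 through C5 to the terminal methylene carbon C9. The reaction as drawn is `c1coc([C:4]([O:1][CH2:7][CH:5]=[CH2:9])=[S:6])c1>>c1coc([C:4](=[O:1])[S:6][CH2:9][CH:5]=[CH2:7])c1`. As drawn, from left to right, this step is a concerted [3,3] rearrangement of an O-allylic thiono compound to the S-allylic thiolo compound. The S6-C9 bond forms and the O1-C7 bond breaks. C4-O1 rises to a double bond, S6-C4 drops to a single bond, C7-C5 rises to a double bond and C5-C9 drops to a single bond. The reacting atoms form a ring of six atoms, arranged as a boat at the saddle point.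

The forecaster reasoned that a boat would cost more energy than a chair. It judged that sulfur with its long bonds would shrink that cost but leave some of it. It reasoned that the furan ring would stabilise partial positive charge on C4 and ease the climb. The forecaster argued that exchanging a carbon-sulfur double bond for a far stronger carbon-oxygen double bond would release energy. It assumed that the single bonds would differ much less. Conjugation of the new carbonyl with the furan ring should help further.

For the energies, what follows is electronic energy at ωB97M-V/def2-TZVP on geometries from B3LYP-D3(BJ)/def2-SVP in the gas phase wherever nothing else is named, with each barrier counted from the reactant at its lowest located minimum. How high is the climb to the boat? The calculation finds a 33.5 kcal/mol barrier in electronic energy above the reactant at its lowest located minimum at ωB97M-V/def2-TZVP//B3LYP-D3(BJ)/def2-SVP in the gas phase. The blind forecast of 30.0 kcal/mol for the barrier in electronic energy above the reactant at its lowest located minimum at ωB97M-V/def2-TZVP//B3LYP-D3(BJ)/def2-SVP in the gas phase lies 3.5 kcal/mol under the calculated value.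

What does that figure become in other kinds of energy? The first correction yields a 32.1 kcal/mol barrier in electronic energy with zero-point energy above the reactant at its lowest located minimum at ωB97M-V/def2-TZVP//B3LYP-D3(BJ)/def2-SVP in the gas phase. The next kind brings a 31.8 kcal/mol barrier in enthalpy above the reactant at its lowest located minimum at ωB97M-V/def2-TZVP//B3LYP-D3(BJ)/def2-SVP in the gas phase. The quantity that enters a rate constant subtracts temperature times the entropy of activation from the heat of activation. Here the saddle point stands at a 32.7 kcal/mol barrier in free energy (harmonic, 1 M) above the reactant at its lowest located minimum at ωB97M-V/def2-TZVP//B3LYP-D3(BJ)/def2-SVP in the gas phase. The treatment of the low modes gives a 32.7 kcal/mol barrier in free energy (low modes after Grimme, 1 M) above the reactant at its lowest located minimum at ωB97M-V/def2-TZVP//B3LYP-D3(BJ)/def2-SVP in the gas phase.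

The same geometries can also carry other levels of theory. Side by side, the barrier in electronic energy above the reactant at its lowest located minimum in the gas phase, always with the saddle point and the minima on both sides as optimised at B3LYP-D3(BJ)/def2-SVP, comes to 28.9 kcal/mol at B3LYP-D3(BJ)/def2-SVP, 35.2 kcal/mol at M06-2X/6-31G(d), 34.9 kcal/mol at M06-2X/def2-TZVP, 31.8 kcal/mol at PBE0-D3(BJ)/def2-SVP and 33.5 kcal/mol at ωB97M-V/def2-TZVP. Taken singly, in electronic energy in the gas phase, the change from B3LYP-D3(BJ)/def2-SVP to M06-2X/def2-TZVP//B3LYP-D3(BJ)/def2-SVP raises the barrier, counted from the reactant at its lowest located minimum, by 6.0 kcal/mol.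

Continuum media come last. Going from the gas phase to a conductor-like polarizable continuum model of acetonitrile at B3LYP-D3(BJ)/def2-SVP, in electronic energy, lowers the barrier, counted from the reactant at its lowest located minimum, by 1.5 kcal/mol. Likewise, going from the gas phase to a conductor-like polarizable continuum model of toluene at B3LYP-D3(BJ)/def2-SVP, in electronic energy, moves the barrier, counted from the reactant at its lowest located minimum, by 0.8 kcal/mol, which counts as about the same.

Where does the step lead? The path ends with a reaction energy in electronic energy between the minima at the two ends of the path at ωB97M-V/def2-TZVP//B3LYP-D3(BJ)/def2-SVP in the gas phase that comes to -11.7 kcal/mol. The step has a reaction energy in electronic energy between the separate, relaxed molecules of the two sides at ωB97M-V/def2-TZVP//B3LYP-D3(BJ)/def2-SVP in the gas phase that comes to -11.8 kcal/mol. The blind forecast of -17.0 kcal/mol for the reaction energy in electronic energy between the separate, relaxed molecules of the two sides at ωB97M-V/def2-TZVP//B3LYP-D3(BJ)/def2-SVP in the gas phase lies 5.2 kcal/mol under the calculated value.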